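`N#C[c:4]1[cH:8][cH:6]o[cH:2]1.N/C(=[O+]\[B-](F)(F)F)[CH:3]=[CH2:1]`

Let us start with the bonds. Two new carbon-carbon bonds have to be made: C6-C1 forms, and C2-C3 forms. Along with them C1-C3 drops to a single bond, and inside the furan ring C2-C4 and C6-C8 drop to single bonds while C8-C4 rises to a double bond. We write the two partners on the board: the furan `N#C[c:4]1[cH:8][cH:6]o[cH:2]1`, which carries a cyano group on C4, and the acrylamide `N/C(=[O+]\[B-](F)(F)F)[CH:3]=[CH2:1]`, whose carbonyl oxygen holds a boron trifluoride unit. The product is the oxygen-bridged bicycle `N#C[C:4]1=[CH:8][C@H:6]2O[C@@H:2]1[C@H:3](/C(N)=[O+]/[B-](F)(F)F)[CH2:1]2`.

We look at who sits where. C6 and C2 are the two ring carbons next to the furan oxygen. C2 is the neighbour of C4, the carbon with the cyano group; C6 is the neighbour of C8, which bears only hydrogen. On the other partner, C1 is the methylene end of the alkene, and C3 is the carbon that bears the amide group with its boron. So the methylene end goes to C6, and the substituted carbon goes to C2. The reacting atoms form a ring of six atoms at the transition state, and the arrangement treated here is exo, with the alkene partner s-cis and the boron anti.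

What do we want to know? Where on the path does the transition state lie? How high is it? And do the two new bonds grow side by side, or one after the other?

Two conventions go on the board so that we can read the numbers: charges are IAO charges and bond orders are Wiberg bond orders in the IAO basis; and barriers are counted from the complex of the two partners; unless something else is named they are given in electronic energy, in the gas phase, at B3LYP-D3(BJ)/def2-SVP.

Now we walk along the path and stop at the top of the energy profile, where we look at the two carbon-carbon distances and their bond orders. In the calculation, at 52% of the stretch of the path in which the bonds change the electronic energy at B3LYP-D3(BJ)/def2-SVP in the gas phase is 25.9 kcal/mol above the complex of the two partners, with C6-C1 at 1.86 Å (bond order 0.60), C2-C3 at 2.44 Å (0.26). For the height of this step we then have a barrier of 25.9 kcal/mol in electronic energy above the complex of the two partners at B3LYP-D3(BJ)/def2-SVP in the gas phase. On the same geometries, the second method yields a barrier of 27.7 kcal/mol in electronic energy above the complex of the two partners at ωB97M-V/def2-TZVP//B3LYP-D3(BJ)/def2-SVP in the gas phase.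

That settles where and how high. Next we go on to the product end of the stretch and look at the same two contacts again, asking how each of them stands there. The computed path shows that at 100% of the stretch of the path in which the bonds change the electronic energy at B3LYP-D3(BJ)/def2-SVP in the gas phase is 10.5 kcal/mol above the complex of the two partners, with C6-C1 at 1.58 Å (bond order 0.94), C2-C3 at 1.70 Å (0.83).

The question of sequence remains on the board, and here along the path C2-C3 lags behind C6-C1.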